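`CS[C:1](=[S:8])[O:9][C:4](C)(CC(F)(F)F)[CH3:7]`

Start with the groups. C1 holds a methylthio group, a double bond to S8 and a single bond to O9. O9 leads on to C4. C4 carries a methyl group, a second methyl group, which is C7, and a chain that ends in the trifluoromethyl group. So C4 is a tertiary carbon. H7 sits on C7. That settles the inventory.

Now the reaction as drawn: `CS[C:1](=[S:8])[O:9][C:4](C)(CC(F)(F)F)[CH3:7]>>CS[C:1]([SH:8])=[O:9].C[C:4](CC(F)(F)F)=[CH2:7]`. As drawn, from left to right, this step is a Chugaev elimination.

I list what must change. H7-S8 forms. H7-C7 breaks. C4-O9 breaks. C7-C4 rises to a double bond. O9-C1 rises to a double bond. C1-S8 drops to a single bond. At the transition state S8, C1, O9, C4, C7 and H7 make a ring of six atoms. Two molecules come out: `CS[C:1](=[O:9])[SH:8]` holds the former H7 on S8, and `[CH2:7]=[C:4](C)CC(F)(F)F` holds the new double bond between C4 and C7.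

What would one guess from this alone? The forecaster reasoned that the bonds would change in one stage, through that ring with no intermediate. It thought the tertiary carbon C4 would pull the barrier down. It thought the fluorinated chain would push the barrier back up a little. The forecaster reasoned that H7-C7 would break ahead of H7-S8 forming. The forecaster concluded that the transition state would be central.

Now I go to the calculation. The setting, unless another is named: electronic energy, B3LYP-D3(BJ)/def2-SVP, the gas phase, with a barrier measured from the minimum at the reactant end of the path. The bond orders are of Wiberg's kind, in the IAO basis.

I look at C4-O9, H7-C7 and H7-S8 on the path. At 4% of the stretch of the path in which the bonds change, the electronic energy at B3LYP-D3(BJ)/def2-SVP in the gas phase is 15.4 kcal/mol above the minimum at the reactant end of the path, with H7-S8 at 2.27 Å (bond order 0.05), H7-C7 at 1.10 Å (0.90), C4-O9 at 1.57 Å (0.79).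

Do the bonds change together or one after the other? Along the path C4-O9 changes before H7-S8, and along the path H7-C7 lags behind C4-O9. The blind forecast that H7-C7 would change before H7-S8 along the path stays open: the calculation does not settle it. As for the stages, the forecast that the path would run in one stage holds: along the path the bonds change in one stage.

Where does the transition state lie? The transition state comes at 67% of the stretch of the path in which the bonds change. The blind forecast that the transition state would be central holds: early or late is judged here by the bond orders: on average the three forming and breaking bonds have come 48% of their way at the transition state (early under 40%, late over 60%), which makes it central; the place on the way, in per cent of the stretch, is a second measure.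

I check C4-O9, H7-C7 and H7-S8 at that saddle point. At 67% of the stretch of the path in which the bonds change, the electronic energy at B3LYP-D3(BJ)/def2-SVP in the gas phase is 30.3 kcal/mol above the minimum at the reactant end of the path, with H7-S8 at 1.84 Å (bond order 0.30), H7-C7 at 1.23 Å (0.61), C4-O9 at 2.22 Å (0.20). The path goes on beyond the point at 67% of that stretch: the energy there is still 21.8 kcal/mol above the minimum at the product end of the path. I note a reaction energy that comes to 8.5 kcal/mol in electronic energy between the minima at the two ends of the path at B3LYP-D3(BJ)/def2-SVP in the gas phase.

How high is the barrier? The calculation arrives at a barrier that comes to 36.0 kcal/mol in electronic energy above the minimum at the reactant end of the path at ωB97M-V/def2-TZVP//B3LYP-D3(BJ)/def2-SVP in the gas phase. Beside it stands a barrier that comes to 30.3 kcal/mol in electronic energy above the minimum at the reactant end of the path at B3LYP-D3(BJ)/def2-SVP in the gas phase. The blind forecast of 37.0 kcal/mol for the barrier in electronic energy above the minimum at the reactant end of the path at B3LYP-D3(BJ)/def2-SVP in the gas phase lies 6.7 kcal/mol over the calculated value.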